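In the step `[H]/[N:6]=[N:5]/[N:4](C)[CH:7]=O>>[H]/[N:6]=[N+:5](\[CH:7]=O)[N-:4]C`, where C7-N5 has to be made and N4-C7 has to be broken, what are the molecules on each side, and where does the barrier of the step stand among the steps of its class? By its class are meant the steps of two public data sets, computed anew, that share its pattern of bonds formed, broken and changed in order between the same elements.

The reactant is an open-chain triazene: N4, N5 and N6 form a chain of three nitrogen atoms. N6, at one end of the chain, bears a hydrogen atom and is joined to N5 by a double bond. N5 stands in the middle, has these two nitrogen atoms as its only neighbours and carries no charge. N4, at the other end, has three neighbours: N5, a methyl group and the carbon C7 of a formyl group. C7 bears one hydrogen atom and a doubly bonded oxygen atom, so N4 and the formyl group make up an amide unit. Neither structure as drawn has a ring, and the reactant carries no formal charges.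

One bond forms and one breaks. N4-C7 breaks and C7-N5 forms, so the formyl group passes from N4 to the neighbouring N5 in the same step, and reactant and product are isomers. The three nitrogen atoms remain one chain in the same sequence, and N5 and N6 are drawn with a double bond on both sides of the arrow. The product is new in its C7-N5 bond: N5 now has three neighbours and a formal positive charge, and N4, left with N5 and the methyl group, has a formal negative charge.

The geometries come from B3LYP-D3(BJ)/def2-SVP; the barriers, electronic energies in the gas phase, count from the minimum at the reactant end of the path. At M06-2X/def2-TZVP this step's barrier is 57.1 kcal/mol, at ωB97M-V/def2-TZVP 57.2 kcal/mol: a move by +0.1 kcal/mol. Eight of ten of the 59 steps of its class computed alike show a move between -1.8 kcal/mol and +0.6 kcal/mol, with a median of -0.1 kcal/mol: this step lies inside that span. The class's median move, -0.1 kcal/mol, is small: what counts on a next step of this class computed alike is the allowance: the barrier at M06-2X/def2-TZVP with the median added came within 1.7 kcal/mol of the barrier at ωB97M-V/def2-TZVP in eight of ten or more of these steps. For this step the sum is 57.0 kcal/mol and the barrier at ωB97M-V/def2-TZVP 57.2 kcal/mol: 0.2 kcal/mol apart, within the allowance; taken as it is, the barrier at M06-2X/def2-TZVP misses that at ωB97M-V/def2-TZVP by 0.1 kcal/mol; this step is one of the 59 steps counted.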